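`CO[C:3]1=[CH:5][C:2](=O)[C@H:8]1OC(F)(F)F`

A methoxy group sits on C3 and a trifluoromethoxy group on C8 in the labelled reaction `CO[C:3]1=[CH:5][C:2](=O)[C@H:8]1OC(F)(F)F>>CO/[C:3]([CH:5]=[C:2]=O)=[CH:8]\OC(F)(F)F`. The step drawn here, read from left to right, is an electrocyclic ring opening of a cyclobutenone to a vinylketene. The reactant `CO[C:3]1=[CH:5][C:2](=O)[C@H:8]1OC(F)(F)F` holds a four-membered carbocycle that runs through C3, C5, C2 and C8 and closes back on C3. C3 and C5 share the carbon-carbon double bond of this ring, and C2 is the carbonyl carbon. C3 carries no hydrogen: its three ring-side and substituent neighbours are C5, C8 and the methoxy oxygen. C5 bears one hydrogen and no other substituent. C8 is the saturated ring carbon, a stereocentre as drawn, and it bears one hydrogen and the oxygen of the trifluoromethoxy group. Its two ring neighbours are the carbonyl carbon C2 and the methoxy-bearing carbon C3. Four bonds change in this step, and all four lie among the ring atoms. C2-C8, the ring bond between the carbonyl carbon and the stereocentre, breaks, and this opens the ring. No new sigma bond forms anywhere in the drawn step. C2-C5 rises to a double bond. C3-C8 rises to a double bond. C5-C3 drops to a single bond. The product `CO/[C:3]([CH:5]=[C:2]=O)=[CH:8]\OC(F)(F)F` is an open chain with a new ketene unit, in which C2 keeps its oxygen and now bears double bonds on both sides. The new alkene carbon C8 has lost its stereocentre, and the drawn double bond places the methoxy and trifluoromethoxy groups on the same side. Gas phase, electronic energies, barriers from the reactant at its lowest located minimum; the geometries come from B3LYP-D3(BJ)/def2-SVP. Between M06-2X/def2-TZVP and ωB97M-V/def2-TZVP this step's barrier moves by +0.7 kcal/mol: from 24.8 kcal/mol to 25.5 kcal/mol. Over 578 steps of the class, computed alike, that change has a median of +0.8 kcal/mol; its middle eight tenths run from +0.4 kcal/mol to +1.2 kcal/mol: this step lies inside that span. A next step of this class computed alike: its barrier at M06-2X/def2-TZVP plus the class's median, give or take 0.4 kcal/mol, is what to expect at ωB97M-V/def2-TZVP: it held in eight of ten or more of these steps. Held against this step: the sum, 25.6 kcal/mol, lies 0.1 kcal/mol from the barrier at ωB97M-V/def2-TZVP, 25.5 kcal/mol: inside the allowance.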